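Student: How far apart are the two reacting carbons at the transition state of this step, and how high is its barrier?

Tutor: Let us take the drawing as our ground: `c1cc(c(cc1-c1ccccc1)-c1ccc([N+]([O-])=O)cc1)[CH:5]=[O:2].Cc1cc(cc(c1N1[C:4]N2CCCC2=N1)C)C.CO>>c1(C)c(-[n+]2nc3n([c:4]2[C@@H:5](c2c(cc(cc2)-c2ccccc2)-c2ccc([N+](=O)[O-])cc2)[O-:2])CCC3)c(C)cc(C)c1.CO`. What happens here is an addition of an N-heterocyclic carbene to an aldehyde, with methanol beside the oxygen.

Read the left side. In the substrate, C5 is the aldehyde carbon: it holds O2 by a double bond, one hydrogen and a benzene ring. The ring position next to C5 carries a second aryl ring with a nitro group, and the position opposite C5 carries a phenyl group. The mesityltriazolylidene is built on a five-membered ring with three nitrogens, fused to a second five-membered ring. C4 lies between two nitrogens of the first ring, and one of these bears the mesityl group. The methanol is drawn the same on both sides.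

One bond forms, C5-C4, and none breaks. O2-C5 drops to a single bond; on the right O2 carries a formal negative charge, and the nitrogen bearing the mesityl group a formal positive one.

How long is C5-C4 at the saddle? And how much double-bond character does O2-C5 show there? The Wiberg bond orders come from GFN2-xTB. The optimised structure has C5-C4 measuring 2.09 Å in the transition structure and a C5-C4 bond order of 0.37. For the carbonyl bond, the saddle point shows an O2-C5 bond order of 1.58. Beside that picture stands the other side of the step, with C5-C4 measuring 1.52 Å in the path's last minimum.

Now your second question: what is the barrier, and where does the step finish? Energies and geometries were taken from OrbMol v2, a neural network potential. The potential mimics ωB97M-V in def2-TZVPD. A small network trained on like steps at the potential's target DFT level corrected the electronic energies. Counting starts at the minimum on the reactant side, with gas-phase electronic energy; at the start of the path the molecules lie together as one complex. The calculation finds a 4.8 kcal/mol barrier for this step. For the far side of the saddle point, it gives a reaction energy of -7.3 kcal/mol between the two end minima, where the products remain together as one complex. Just one starting conformer and arrangement of the partners was followed. Not drawn is a hydrogen bond at all three points, from a hydroxyl hydrogen of the methanol to O2.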